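Let us put both partners on the board as they stand at the reactant end, every bond still as drawn. On the left we have `C/[N+:3]([CH2-:2])=[CH:8]\C#N`: N3 carries a methyl group and the formal positive charge, C2 is a methylene end with the formal negative charge, and C8 is doubly bonded to N3 and bears a cyano group. On the right we have `C/[CH:1]=[CH:4]/C#N`: a carbon-carbon double bond whose C1 end carries a methyl group and whose C4 end carries a cyano group.

The product is `C[N:3]1[CH2:2][C@H:1](C)[C@@H:4](C#N)[C@@H:8]1C#N`, a five-membered ring of one nitrogen and four carbons. Reading around it, N3 is joined to C2, C2 to C1, C1 to C4, C4 to C8, and C8 back to N3. Two of these links are absent in the partners. C2-C1 forms. C8-C4 forms. Inside the alkene, C4-C1 drops to a single bond, and inside the other partner, so does N3-C8. The whole event, written out, is `C/[N+:3]([CH2-:2])=[CH:8]\C#N.C/[CH:1]=[CH:4]/C#N>>C[N:3]1[CH2:2][C@H:1](C)[C@@H:4](C#N)[C@@H:8]1C#N`, and the transition state we are following has the exo shape.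

We write three questions next to the drawing. Where on the path does the transition state lie? How high is the climb to it? And do the two new bonds change side by side or one after the other?

Two conventions go in the corner of the board. For the bookkeeping of the bonds, by bond order is meant the Wiberg bond order in the IAO basis. For the energies, unless something else is named, an energy here is an electronic energy at B3LYP-D3(BJ)/def2-SVP in the gas phase, and a barrier is counted from the complex of the two partners.

Now we walk. We stop at a place on the climb and look at the two gaps between the partners, the one from the methylene end to the methyl-bearing alkene carbon and the one between the two cyano-bearing carbons: at 24% of the stretch of the path in which the bonds change the electronic energy at B3LYP-D3(BJ)/def2-SVP in the gas phase is 3.5 kcal/mol above the complex of the two partners, with C8-C4 at 2.69 Å (bond order 0.15), C2-C1 at 2.33 Å (0.26).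

Next, the position of the top of the profile. In the calculation, the transition state comes at 29% of the stretch of the path in which the bonds change.

For its height, the computed profile has a barrier of 3.7 kcal/mol in electronic energy above the complex of the two partners at B3LYP-D3(BJ)/def2-SVP in the gas phase. On the same geometries, a single-point energy yields a barrier of 6.2 kcal/mol in electronic energy above the complex of the two partners at ωB97M-V/def2-TZVP//B3LYP-D3(BJ)/def2-SVP in the gas phase.

That leaves the third question, the sequence of the two new bonds. Followed from end to end, along the path C8-C4 lags behind C2-C1.

Finally we go to the product end and look at the same two contacts again, now as members of the ring, and at the energy there: at 99% of the stretch of the path in which the bonds change the electronic energy at B3LYP-D3(BJ)/def2-SVP in the gas phase is 30.4 kcal/mol below the complex of the two partners, with C8-C4 at 1.77 Å (bond order 0.83), C2-C1 at 1.56 Å (0.96).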